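In `C[C:6]1=[C:1](c2cccc(C#N)c2)[C@@H:9]2CC[C@H:7]1[C:5]2=[O:8]>>C[C:6]1=[CH:7]CC[CH:9]=[C:1]1c1cccc(C#N)c1.[C-:5]#[O+:8]`, C9-C5 and C7-C5 are the two bonds that have to break, but what has to be made?

As drawn, from left to right, this step is a cheletropic loss of carbon monoxide from a cyclic ketone to a diene.

The drawing shows no bond forming between two atoms that start out unbonded; what has to be made is a new arrangement of double bonds. The reactant is a bridged bicyclic ketone. Its two bridgehead carbons, C7 and C9, are linked in three ways: through the carbonyl carbon C5, which forms a one-atom bridge; through the alkene carbons C6 and C1, with C6 on C7 and C1 on C9; and through two methylene groups. Each bridgehead carries one hydrogen, and both are stereocentres in the reactant. C6 carries a methyl group, and C1 carries a phenyl ring with a cyano group at its meta position.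

With C9-C5 and C7-C5 broken, C5 and O8 leave as carbon monoxide. C5-O8, double in the ketone, is drawn triple in that molecule, with a formal negative charge on C5 and a formal positive charge on O8. The other product is a cyclohexadiene. In it, C6-C7 rises to a double bond, C9-C1 rises to a double bond, and C1-C6 drops to a single bond. C7 and C9, the two atoms that held C5, are the ends of the diene, and C6 and C1 stand in its middle.

The level is B3LYP-D3(BJ)/def2-SVP throughout, and the kind of energy is electronic; a barrier is counted from the reactant at its lowest located minimum; the geometries are those optimised in the gas phase, and a solvent model enters by single-point energies on them. This step's barrier stands at 38.4 kcal/mol in a conductor-like polarizable continuum model of acetonitrile and at 39.5 kcal/mol in the SMD (solvation model based on density) continuum model of acetonitrile; that makes a shift of +1.1 kcal/mol. Looking at all 453 counted steps of this class, the shift of the barrier has +1.3 kcal/mol as its median and +1.0 kcal/mol to +2.1 kcal/mol as the span of eight in ten; this step, itself counted, lies within that span. For a further step that belongs to this class, the barrier in the conductor-like model of acetonitrile plus 1.3 kcal/mol serves as the estimate of the one in the SMD model of acetonitrile; that estimate has a margin of 0.8 kcal/mol (so far does the span reach from its median); the margin is as wide as the shift scatters in the class and says nothing of a model's accuracy; at 0.8 kcal/mol the margin is over half of the median's 1.3 kcal/mol: the rule says which way the barrier shifts rather than how far. With this step's own numbers the rule reads 38.4 kcal/mol plus 1.3 kcal/mol, or 39.7 kcal/mol, while the SMD model of acetonitrile gives 39.5 kcal/mol, so that 0.2 kcal/mol lies between the two, inside the margin; the barrier in the conductor-like model of acetonitrile, left as it is, lies 1.1 kcal/mol from the value computed in the SMD model of acetonitrile.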